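In `C/[N:9]=[C:4](\C)[O:5][c:1]1ccccc1C(F)F>>C[N:9]([C:4](C)=[O:5])[c:1]1ccccc1C(F)F`, C1-N9 has to form and C1-O5 has to break. C1 is the ring carbon that carries the oxygen on the left and the nitrogen on the right, and the neighbouring ring carbon bears a difluoromethyl group. As drawn, O5-C4 rises to a double bond and C4-N9 drops to a single bond. The aryl ring moves from O5 to N9 across C4. The step drawn here, read from left to right, is a Chapman rearrangement.

How high is the saddle point between these two minima, and does one number answer that? Which energy, which level and which medium stand behind the figure? Energies are given in electronic energy at ωB97M-V/def2-TZVP//B3LYP-D3(BJ)/def2-SVP in the gas phase, unless something else is named, and a barrier is counted from the reactant at its lowest located minimum. The calculation gives a 38.5 kcal/mol barrier in electronic energy above the reactant at its lowest located minimum at ωB97M-V/def2-TZVP//B3LYP-D3(BJ)/def2-SVP in the gas phase.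

What happens to that height when molecular vibration enters? Zero-point energy is the vibrational energy that a molecule retains even in its lowest vibrational state. The climb then comes out as a 37.0 kcal/mol barrier in electronic energy with zero-point energy above the reactant at its lowest located minimum at ωB97M-V/def2-TZVP//B3LYP-D3(BJ)/def2-SVP in the gas phase.

The next term on the way is enthalpy, where the calculation places a 36.9 kcal/mol barrier in enthalpy above the reactant at its lowest located minimum at ωB97M-V/def2-TZVP//B3LYP-D3(BJ)/def2-SVP in the gas phase. Free energy then brings a 37.1 kcal/mol barrier in free energy (harmonic, 1 atm) above the reactant at its lowest located minimum at ωB97M-V/def2-TZVP//B3LYP-D3(BJ)/def2-SVP in the gas phase. How do the low modes enter? With their treatment changed, the saddle point has a 37.1 kcal/mol barrier in free energy (low modes after Grimme, 1 atm) above the reactant at its lowest located minimum at ωB97M-V/def2-TZVP//B3LYP-D3(BJ)/def2-SVP in the gas phase. And the standard state? The change of standard state gives a 37.1 kcal/mol barrier in free energy (harmonic, 1 M) above the reactant at its lowest located minimum at ωB97M-V/def2-TZVP//B3LYP-D3(BJ)/def2-SVP in the gas phase and a 37.1 kcal/mol barrier in free energy (low modes after Grimme, 1 M) above the reactant at its lowest located minimum at ωB97M-V/def2-TZVP//B3LYP-D3(BJ)/def2-SVP in the gas phase.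

What happens when the geometries stay as they are and the method alone changes? Keeping the structures of the saddle point and of the minima on both sides as B3LYP-D3(BJ)/def2-SVP gave them, the barrier in electronic energy above the reactant at its lowest located minimum in the gas phase is 38.0 kcal/mol at B3LYP-D3(BJ)/def2-SVP, 38.1 kcal/mol at B3LYP-D3(BJ)/def2-TZVP, 36.3 kcal/mol at PBE0-D3(BJ)/def2-TZVP and 38.5 kcal/mol at ωB97M-V/def2-TZVP. How does each new level stand against the level that built the geometries? In electronic energy in the gas phase, the change from B3LYP-D3(BJ)/def2-SVP to B3LYP-D3(BJ)/def2-TZVP//B3LYP-D3(BJ)/def2-SVP moves the barrier, counted from the reactant at its lowest located minimum, by 0.1 kcal/mol, which counts as about the same. In electronic energy in the gas phase, the change from B3LYP-D3(BJ)/def2-SVP to PBE0-D3(BJ)/def2-TZVP//B3LYP-D3(BJ)/def2-SVP lowers the barrier, counted from the reactant at its lowest located minimum, by 1.7 kcal/mol.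

Does the medium around the molecule move the barrier, and how far for each of the two solvents and models? Going from the gas phase to a conductor-like polarizable continuum model of toluene at B3LYP-D3(BJ)/def2-SVP, in electronic energy, lowers the barrier, counted from the reactant at its lowest located minimum, by 1.1 kcal/mol, and going from the gas phase to the SMD (solvation model based on density) continuum model of toluene at B3LYP-D3(BJ)/def2-SVP, in electronic energy, lowers the barrier, counted from the reactant at its lowest located minimum, by 1.7 kcal/mol. Going from the gas phase to a conductor-like polarizable continuum model of acetonitrile at B3LYP-D3(BJ)/def2-SVP, in electronic energy, lowers the barrier, counted from the reactant at its lowest located minimum, by 2.0 kcal/mol, and going from the gas phase to the SMD (solvation model based on density) continuum model of acetonitrile at B3LYP-D3(BJ)/def2-SVP, in electronic energy, lowers the barrier, counted from the reactant at its lowest located minimum, by 2.7 kcal/mol.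

Where does the step lead? The step has a reaction energy in electronic energy between the minima at the two ends of the path at B3LYP-D3(BJ)/def2-SVP in the gas phase that comes to -19.5 kcal/mol. It also has a reaction energy in electronic energy between the minima at the two ends of the path at ωB97M-V/def2-TZVP//B3LYP-D3(BJ)/def2-SVP in the gas phase that comes to -18.2 kcal/mol.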